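`[CH2:3]=[CH:6][CH:8]=[CH2:1].CC[C:5]#[C:2]C(C)=O`

Two bonds to make, C3-C5 and C1-C2, and none to break outright: `[CH2:3]=[CH:6][CH:8]=[CH2:1].CC[C:5]#[C:2]C(C)=O>>CC[C:5]1=[C:2](C(C)=O)[CH2:1][CH:8]=[CH:6][CH2:3]1`. The step drawn here, read from left to right, is a Diels-Alder reaction with an alkyne as the dienophile. Turning an acyl group about its bond to the alkyne carbon can give more than one saddle point, and only one of them is given here, so its barrier is not shown to be the lowest; in a check of twelve reactions of ester and ketone alkynes (b3lyp-d3bj with def2-svp, three starts each, one group turned) two or three were found, the next about as high as the lowest on ten.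

The diene `[CH2:3]=[CH:6][CH:8]=[CH2:1]` is a chain of four carbons, with double bonds C3-C6 and C8-C1 joined through the single bond C6-C8. C3 and C1 are its methylene ends, each with two hydrogens and no other substituent, and C6 and C8 carry one hydrogen each. The alkyne `CC[C:5]#[C:2]C(C)=O` has its triple bond between C5 and C2. C5 carries an ethyl group. C2 carries an acetyl group, with the ketone carbon bonded straight to the alkyne carbon. As drawn, C3 pairs with the ethyl-bearing C5 and C1 with the acetyl-bearing C2. C3-C5 and C1-C2 are new single bonds. C3-C6 drops to a single bond and C8-C1 drops to a single bond. C6-C8 rises to a double bond, and C5-C2 goes from triple to double. The product `CC[C:5]1=[C:2](C(C)=O)[CH2:1][CH:8]=[CH:6][CH2:3]1` has a new six-membered ring of carbon atoms. In it C5 and C2 bear the ethyl and acetyl groups on their double bond, and C3 and C1 are ring methylene carbons.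

Measured from the separated molecules, the two barriers share one level, B3LYP-D3(BJ)/def2-SVP, which also gave geometries and harmonic frequencies; each gas counts as ideal, 1 atm, 298.15 K; in this class two molecules meet at the saddle point. A Gibbs free energy of activation adds to the electronic barrier the changes in zero-point energy, thermal enthalpy and, times minus the temperature, entropy. This step's barrier goes from 14.4 kcal/mol in electronic energy to 29.0 kcal/mol in free energy: by +14.6 kcal/mol. Two molecules become one unit at the saddle point, so free motion turns into vibration: the entropy term alone comes to +13.9 kcal/mol. Counted over 377 of the class's steps, the correction has a median of +13.5 kcal/mol; the middle four fifths reach from +11.9 kcal/mol to +15.3 kcal/mol; the step told here lies inside that range. With only the electronic barrier of a further step in hand: add 13.5 kcal/mol, keep 1.8 kcal/mol as margin; at least four of five counted steps lay inside. Here: 27.9 kcal/mol by the sum, 29.0 kcal/mol by the calculation: 1.1 kcal/mol apart, inside the margin.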